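What bonds change in `O=c1o[cH:6][cH:2][cH:4][c:9]1F.COB(OC)[C:5]#[CH:3]>>COB(OC)[C:5]1=[CH:3][C@@H:6]2OC(=O)[C@@:9]1(F)[CH:4]=[CH:2]2`, and how high is its barrier?

Two bonds have to be made, C9-C5 and C6-C3, and none of the drawn bonds has to be broken. As drawn, from left to right, this step is a Diels-Alder reaction of a 2-pyrone with an alkyne. Start with the pyrone `O=c1o[cH:6][cH:2][cH:4][c:9]1F`, a ring of six atoms: the carbonyl carbon, the ring oxygen, then C6, C2, C4 and C9 in turn. C6 carries a hydrogen and is bonded to the ring oxygen. C2 and C4 each carry a hydrogen. C9 carries the fluorine and is bonded to the carbonyl carbon. Drawn with alternating bonds, this ring has double bonds at C6-C2 and C9-C4 and a single bond at C4-C2.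

Now the alkyne `[CH:3]#[C:5]B(OC)OC`, with its triple bond between C5 and C3. C3 carries a hydrogen, and C5 carries a boron atom that bears two methoxy groups. The pairing is then plain from the labels: C5, the boron-bearing carbon, bonds to C9, the fluorine-bearing carbon, and C3 bonds to C6, the carbon on the ring oxygen.

Four bonds of the reactants change their order. C9-C4 drops to a single bond, and C2-C6 drops to a single bond. C4-C2 rises to a double bond. C5-C3 goes from a triple to a double bond.

What is new in the product is a six-membered carbon ring, spanned between C6 and C9 by the ring oxygen and the carbonyl carbon.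

Geometries from B3LYP-D3(BJ)/def2-SVP; on them electronic energies in the gas phase, barriers from the separated molecules. This step's barrier is 21.6 kcal/mol at B3LYP/def2-SVP and 11.7 kcal/mol at B3LYP-D3(BJ)/def2-SVP: it moves by -9.9 kcal/mol. Over 163 steps of the class, computed alike, that change has a median of -9.9 kcal/mol; its middle eight tenths run from -11.0 kcal/mol to -8.7 kcal/mol: this step lies inside that span. The barrier at B3LYP/def2-SVP with the class's median added came within 1.2 kcal/mol of the barrier at B3LYP-D3(BJ)/def2-SVP in eight of ten or more of these steps: allow for as much on a next step of the class. For this step the sum is 11.7 kcal/mol and the barrier at B3LYP-D3(BJ)/def2-SVP 11.7 kcal/mol: 0.0 kcal/mol apart, within the allowance; without the median added the miss is 9.9 kcal/mol; this step is itself among the 163 steps counted.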